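In `C[Si](C)(C)[CH:8]=[N+:5]=[N-:1].COC[CH:9]=[CH2:2]>>COC[C@H:9]1[N:1]=[N:5][C@H:8]([Si](C)(C)C)[CH2:2]1` the bonds to be made are C8-C2 and N1-C9, and the double bonds to be reduced to single bonds are C8-N5 and C2-C9. As drawn, from left to right, this step is a 1,3-dipolar cycloaddition of a diazo compound to an alkene.

One molecule is the diazo compound, a chain of three atoms: C8, N5 and N1. C8 carries one hydrogen and a trimethylsilyl group, and a double bond joins it to N5. N5, the central atom, bears the formal positive charge, and N1, the terminal atom, bears the formal negative charge. The two nitrogens are drawn with a double bond between them.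

The other molecule is an allyl ether. Its double bond joins C2, a terminal methylene carbon with two hydrogens, to C9, which carries one hydrogen and a methoxymethyl group. In that group a methylene carbon links C9 to the ether oxygen, and the oxygen bears a methyl group.

The ends of the three-atom chain meet the ends of the alkene. C8, the silyl-bearing carbon, bonds to the methylene end C2, and C8-C2 forms. The terminal nitrogen N1 bonds to the substituted end C9, and N1-C9 forms. C8-N5 drops to a single bond, and C2-C9 drops to a single bond.

New in the product is a neutral five-membered ring containing a nitrogen-nitrogen double bond. In this ring C8 bears the trimethylsilyl group and one hydrogen, C9 bears the methoxymethyl group and one hydrogen, and C2 is a methylene carbon. C8 and C9 are each drawn with a defined configuration.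

Gas phase, electronic energies, barriers from the separated molecules; the geometries come from B3LYP-D3(BJ)/def2-SVP. At B3LYP-D3(BJ)/def2-SVP this step's barrier is 12.9 kcal/mol, at B3LYP-D3(BJ)/def2-TZVP 15.6 kcal/mol: a move by +2.7 kcal/mol. For that change the class's median is +2.9 kcal/mol over 633 steps computed alike; eight of ten lie between +2.1 kcal/mol and +4.3 kcal/mol; this step lies inside that span. Add the class's median to a barrier at B3LYP-D3(BJ)/def2-SVP: in eight of ten or more of these steps the sum lay within 1.4 kcal/mol of the barrier at B3LYP-D3(BJ)/def2-TZVP; on a next step of the class allow for as much. For this step the sum is 15.8 kcal/mol and the barrier at B3LYP-D3(BJ)/def2-TZVP 15.6 kcal/mol: 0.2 kcal/mol apart, within the allowance.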